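Start at the reacting atoms of the reactant, `COC(=O)C[c:4]1[n:1][n:7][n:5](-c2ccccc2)[n:6]1`. C4 carries a methylene group, and that methylene carries a methyl ester, with the ester group one carbon away from the ring. N5 carries a phenyl ring, attached directly through nitrogen. N1, N7 and N6 carry no substituent at all. The ring in the middle has five members: one carbon and four nitrogens. Going round it, C4 is bonded to N1 and N6, N1 to N7, N7 to N5, and N5 to N6. C4 therefore sits between N1 and N6, and the phenyl-bearing N5 sits between N7 and N6. N1 and N7 are neighbours, and neither bears a group.

The whole step as drawn: `COC(=O)C[c:4]1[n:1][n:7][n:5](-c2ccccc2)[n:6]1>>COC(=O)C[C:4]#[N+:6][N-:5]c1ccccc1.[N:1]#[N:7]`. The step drawn here, read from left to right, is a loss of dinitrogen from a 2,5-disubstituted tetrazole to a nitrile imine.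

Two ring bonds break, C4-N1 and N5-N7, one at each end of the N1 and N7 pair. That pair leaves as dinitrogen, `[N:1]#[N:7]`, with N7-N1 drawn as a triple bond. What remains of the ring opens into a chain, `COC(=O)C[C:4]#[N+:6][N-:5]c1ccccc1`. In this chain C4-N6 is drawn as a triple bond, N6 bears a formal positive charge, and N5 bears a formal negative charge. C4 now has N6 and the methylene as its only neighbours, while N5 has N6 and the phenyl ring. The ester group and the phenyl ring have no bond on the list of changes.

Gas phase, electronic energies, barriers from the reactant at its lowest located minimum; the geometries come from B3LYP-D3(BJ)/def2-SVP. The barrier of this step: 39.5 kcal/mol at B3LYP-D3(BJ)/def2-SVP; 47.4 kcal/mol at ωB97M-V/def2-TZVP; the move, +7.9 kcal/mol. In its class, 125 steps computed alike, the same change comes to +7.9 kcal/mol in the median and to between +6.8 kcal/mol and +9.0 kcal/mol in eight of ten: this step lies inside that span. Add the class's median to a barrier at B3LYP-D3(BJ)/def2-SVP: in eight of ten or more of these steps the sum lay within 1.1 kcal/mol of the barrier at ωB97M-V/def2-TZVP; on a next step of the class allow for as much. For this step too the sum came within the allowance: 47.4 kcal/mol, 0.0 kcal/mol from its barrier at ωB97M-V/def2-TZVP.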